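I read the drawing: `CO[C:8]1=[CH:6][CH2:5][CH2:4][CH:2]=[C:7]1C.N#C/[CH:11]=[CH:13]\C#N>>CO[c:8]1[cH:6][cH:5][cH:4][cH:2][c:7]1C.N#C[CH2:11][CH2:13]C#N`. The ring on the left has six atoms. C8 carries a methoxy group and C7 a methyl group. C5 and C4 are ring neighbours, each with two hydrogens, and H5 on C5 and H4 on C4 are the two that travel. Next to them stand two ring double bonds, C8-C6 and C2-C7. On the right, C11 and C13 each carry a cyano group and share a double bond.

As drawn, from left to right, this step is a transfer of two hydrogens from a dihydroarene to an alkene, drawn as one step.

Partner A is `CO[C:8]1=[CH:6][CH2:5][CH2:4][CH:2]=[C:7]1C`, which bears H5, C2, C4, C5, C6, C7, C8 and H4, and partner B is `N#C/[CH:11]=[CH:13]\C#N`, which bears C11 and C13.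

I list the changes. Two bonds form, H5-C11 and H4-C13. Two bonds break, H5-C5 and C4-H4. C11-C13 drops to a single bond. Now my open questions. Do both hydrogens travel in the same moment? Which one goes first? How high is the climb?

I go to the saddle point. It has lengths of 1.36 Å for H5-C11 and 1.78 Å for H4-C13 and 1.40 Å for H5-C5 and 1.19 Å for C4-H4 at the transition state. I compare the bonds that break with the start of the path, which has H5-C5 measuring 1.10 Å at the reactant end of the path and C4-H4 measuring 1.11 Å.

I need a measure of progress, and I fix it now: bond orders are Wiberg bond orders in the IAO basis and charges are IAO charges, at B3LYP-D3(BJ)/def2-SVP. I take the first hydrogen. H5-C5 has made 55% of its change in bond order at the transition state, and H5-C11 has made 50% of its change in bond order. I take the second hydrogen. C4-H4 has made 22% of its change in bond order, and H4-C13 has made 20% of its change in bond order. Where does that put the saddle point? On average the four forming and breaking bonds stand at 37% of their change in bond order. This is an early transition state.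

Now the sequence. Along the path H5-C5 changes before C4-H4. Along the path H5-C11 changes before H4-C13. The path runs in one stage.

What moves in the saddle point's motion? I find a single imaginary frequency of 1355i cm-1. H5-C5 makes up 49% of the stretching of the four forming and breaking bonds in the imaginary mode, and H5-C11 makes up 47% of the stretching of the four forming and breaking bonds in the imaginary mode.

I turn to energy. What follows is electronic energy at ωB97M-V/def2-TZVP on geometries from B3LYP-D3(BJ)/def2-SVP in the gas phase, with each barrier counted from the separated molecules, wherever nothing else is named. What does bending each partner into shape cost? The electronic distortion energy of partner B at B3LYP-D3(BJ)/def2-SVP in the gas phase, 12.2 kcal/mol, is smaller than that of partner A, 35.1 kcal/mol. How high is the climb? The calculation gives a 27.3 kcal/mol barrier in electronic energy above the separated molecules at ωB97M-V/def2-TZVP//B3LYP-D3(BJ)/def2-SVP in the gas phase.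

Where does the step end? I close with a reaction energy that comes to -38.4 kcal/mol in electronic energy between the separate, relaxed molecules of the two sides at ωB97M-V/def2-TZVP//B3LYP-D3(BJ)/def2-SVP in the gas phase.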